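Question: how high is the barrier for the ring closure between `C=[N+]=[N-]` and `CC(C)(C)/C=C/[N+](=O)[O-]`, and what does that number depend on?

Read the drawn structures. In `[CH2:8]=[N+:5]=[N-:1]` the methylene carbon C8 is joined to N5, which bears a formal positive charge, and N5 is joined to the terminal N1, which bears a formal negative charge. In `CC(C)(C)/[CH:7]=[CH:3]/[N+](=O)[O-]` the alkene carbon C7 carries the tert-butyl group and C3 carries the nitro group. Going to `CC(C)(C)[C@@H:7]1[CH2:8][N:5]=[N:1][C@H:3]1[N+](=O)[O-]`, C8-C7 forms and N1-C3 forms, so a ring closes. The reacting atoms make a ring of five atoms at the transition state.

The forecaster reasoned that C8 is the nucleophilic end of the three-atom partner and that the nitro group leaves C7 as the site it should attack. It reasoned that this matched polarity would keep the barrier low, and that the tert-butyl group on C7 would add some resistance. For the reaction energy the forecaster argued that two pi bonds would be traded for two sigma bonds, and that the new ring and the lost conjugation should cost next to nothing.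

An energy needs its convention: the level is ωB97M-V/def2-TZVP//B3LYP-D3(BJ)/def2-SVP in the gas phase and the energies are given in electronic energy, unless something else is named; a barrier is counted from the separated molecules. For the climb to the saddle point the calculation gives a barrier in electronic energy above the separated molecules at ωB97M-V/def2-TZVP//B3LYP-D3(BJ)/def2-SVP in the gas phase that comes to 11.0 kcal/mol. The blind forecast of 12.0 kcal/mol for the barrier in electronic energy above the separated molecules at ωB97M-V/def2-TZVP//B3LYP-D3(BJ)/def2-SVP in the gas phase came out 1.0 kcal/mol too high, which counts as a hit. The whole step has a reaction energy in electronic energy between the separate, relaxed molecules of the two sides at ωB97M-V/def2-TZVP//B3LYP-D3(BJ)/def2-SVP in the gas phase that comes to -36.0 kcal/mol. On that quantity, the blind forecast of -40.0 kcal/mol for the reaction energy in electronic energy between the separate, relaxed molecules of the two sides at ωB97M-V/def2-TZVP//B3LYP-D3(BJ)/def2-SVP in the gas phase came out 4.0 kcal/mol too low.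

Now the starting point of the count. The two molecules form a complex ahead of the saddle point, and from there one finds a barrier in electronic energy above the complex of the two partners at ωB97M-V/def2-TZVP//B3LYP-D3(BJ)/def2-SVP in the gas phase that comes to 15.3 kcal/mol. At the level of the geometries, counted from the complex of the two partners the barrier in electronic energy at B3LYP-D3(BJ)/def2-SVP in the gas phase is 6.7 kcal/mol higher than counted from the separated molecules. The depth of the complex is no sharp number here: in a double-zeta basis close partners borrow each other's basis functions, and that lowers both the complex and the transition state by a few kcal/mol against the separated molecules.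

Next the level of theory, on unchanged geometries: keeping the structures of the saddle point and of the minima on both sides as B3LYP-D3(BJ)/def2-SVP gave them, the barrier in electronic energy above the separated molecules in the gas phase is 7.6 kcal/mol at B3LYP-D3(BJ)/def2-SVP, 8.6 kcal/mol at PBE0-D3(BJ)/def2-TZVP, 10.5 kcal/mol at ωB97X-D/6-311+G(d,p) and 11.0 kcal/mol at ωB97M-V/def2-TZVP. Two of the shifts are given singly. Set against B3LYP-D3(BJ)/def2-SVP, PBE0-D3(BJ)/def2-TZVP//B3LYP-D3(BJ)/def2-SVP moves the barrier, counted from the separated molecules, by 1.0 kcal/mol, which counts as about the same, both in electronic energy in the gas phase. Set against B3LYP-D3(BJ)/def2-SVP, ωB97X-D/6-311+G(d,p)//B3LYP-D3(BJ)/def2-SVP raises the barrier, counted from the separated molecules, by 2.8 kcal/mol, both in electronic energy in the gas phase.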